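As drawn, `O=[S@@:9]1[CH2:3][C:1](Cl)=[CH:8][CH2:4][O:7]1` is a six-membered ring in which sulfur S9 carries an exocyclic oxygen and is joined to the methylene carbon C3 on one side and to the ring oxygen O7 on the other. C3 is attached to C1, which bears the chlorine and is double-bonded to C8. C8 is attached to the methylene carbon C4, which is bonded to O7. In the step, C3-S9 breaks and C4-O7 breaks. C3-C1 rises to a double bond, C8-C4 rises to a double bond, O7-S9 rises to a double bond, and C1-C8 drops to a single bond. The fragments are `O=S=O` and `C=CC(=C)Cl`. At the transition state the reacting atoms form a ring of six, and its shape is endo.

The forecaster reasoned that the ring bonds to sulfur are weak and that the departing fragment binds the diene poorly. It reasoned that the chlorine on C1 would stabilise the developing diene and would weaken the adjacent bond at C3. The reverse addition was thought to ask little of a small, rigid partner, so the forward climb should stay below that of an all-carbon analogue. For the energy of reaction, the forecaster argued that two sigma bonds would be exchanged for two pi bonds, and it thought that relief of the ring would compensate only in part. The cyclic adduct was therefore expected to remain the side of lower electronic energy.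

A convention is needed at this point: unless something else is named, an energy here is an electronic energy at ωB97M-V/def2-TZVP on geometries from B3LYP-D3(BJ)/def2-SVP in the gas phase, and a barrier is counted from the reactant at its lowest located minimum. For the saddle point the calculation yields a barrier in electronic energy above the reactant at its lowest located minimum at ωB97M-V/def2-TZVP//B3LYP-D3(BJ)/def2-SVP in the gas phase that comes to 25.1 kcal/mol. On the height of the climb, the blind forecast of 24.0 kcal/mol for the barrier in electronic energy above the reactant at its lowest located minimum at ωB97M-V/def2-TZVP//B3LYP-D3(BJ)/def2-SVP in the gas phase was 1.1 kcal/mol too low, which counts as a hit. Between the two sides lies a reaction energy in electronic energy between the separate, relaxed molecules of the two sides at ωB97M-V/def2-TZVP//B3LYP-D3(BJ)/def2-SVP in the gas phase that comes to 8.7 kcal/mol. The blind forecast of 10.0 kcal/mol for the reaction energy in electronic energy between the separate, relaxed molecules of the two sides at ωB97M-V/def2-TZVP//B3LYP-D3(BJ)/def2-SVP in the gas phase was 1.3 kcal/mol too high, which counts as a hit.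

The same saddle point can be quoted in other kinds of energy. With vibrations included, going from electronic energy to electronic energy with zero-point energy at B3LYP-D3(BJ)/def2-SVP in the gas phase lowers the barrier, counted from the reactant at its lowest located minimum, by 1.9 kcal/mol. Next, going from electronic energy to enthalpy at B3LYP-D3(BJ)/def2-SVP in the gas phase lowers the barrier, counted from the reactant at its lowest located minimum, by 1.8 kcal/mol. The thermal treatment then arrives at a barrier in free energy (harmonic, 1 atm) above the reactant at its lowest located minimum at ωB97M-V/def2-TZVP//B3LYP-D3(BJ)/def2-SVP in the gas phase that comes to 23.0 kcal/mol. In the treatment of low modes after Grimme, the entropy of each vibration lies between that of a harmonic oscillator and that of a free rotor, closer to the rotor the softer the vibration, while zero-point energy and enthalpy stay harmonic. Applied to this step, it leaves a barrier in free energy (low modes after Grimme, 1 atm) above the reactant at its lowest located minimum at ωB97M-V/def2-TZVP//B3LYP-D3(BJ)/def2-SVP in the gas phase that comes to 23.0 kcal/mol. Changing the standard state as well results in a barrier in free energy (low modes after Grimme, 1 M) above the reactant at its lowest located minimum at ωB97M-V/def2-TZVP//B3LYP-D3(BJ)/def2-SVP in the gas phase that comes to 23.0 kcal/mol.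

The level of theory remains: keeping the structures of the saddle point and of the minima on both sides as B3LYP-D3(BJ)/def2-SVP gave them, the barrier in electronic energy above the reactant at its lowest located minimum in the gas phase is 21.3 kcal/mol at B3LYP-D3(BJ)/def2-SVP, 27.9 kcal/mol at M06-2X/6-311+G(d,p), 24.4 kcal/mol at ωB97X-D/def2-TZVP and 25.1 kcal/mol at ωB97M-V/def2-TZVP. Against the level of the geometry, in electronic energy in the gas phase, the change from B3LYP-D3(BJ)/def2-SVP to ωB97X-D/def2-TZVP//B3LYP-D3(BJ)/def2-SVP raises the barrier, counted from the reactant at its lowest located minimum, by 3.2 kcal/mol. Likewise, in electronic energy in the gas phase, the change from B3LYP-D3(BJ)/def2-SVP to M06-2X/6-311+G(d,p)//B3LYP-D3(BJ)/def2-SVP raises the barrier, counted from the reactant at its lowest located minimum, by 6.7 kcal/mol.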